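What exactly do people mean by "the barrier" of this ring opening?

Start with the reactant itself, `C[C@:6]1(c2ccc(F)cc2)[CH:2]=[CH:1][O:7]1`. The ring in this molecule has four atoms. C6 carries a methyl group and a fluorophenyl group, and it is bonded to O7 and C2 in the ring. C1 and C2 each carry one hydrogen and share the ring's double bond, and C1 is also bonded to O7. The product as drawn is `C/[C:6](c1ccc(F)cc1)=[CH:2]/[CH:1]=[O:7]`. Set the two drawings side by side: O7-C6 breaks, O7-C1 rises to a double bond, C2-C6 rises to a double bond, and C1-C2 drops to a single bond. What remains is an open chain with an aldehyde at one end.

As drawn, from left to right, this step is a four-electron ring opening of a 2H-oxete.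

How high is the saddle point of this step? From which point is that height counted? And what becomes of the number when the same geometries are treated at other levels of theory?

We need one convention before any height: unless something else is named, an energy here is an electronic energy at ωB97M-V/def2-TZVP on geometries from B3LYP-D3(BJ)/def2-SVP in the gas phase, and a barrier is counted from the reactant at its lowest located minimum. On that count the step faces a barrier in electronic energy above the reactant at its lowest located minimum at ωB97M-V/def2-TZVP//B3LYP-D3(BJ)/def2-SVP in the gas phase that comes to 25.8 kcal/mol.

Now the starting point. One molecule reacts here, so the count runs from that molecule. The path leading to the saddle point has a start of its own. The step then has a barrier in electronic energy above the minimum at the reactant end of the path at ωB97M-V/def2-TZVP//B3LYP-D3(BJ)/def2-SVP in the gas phase that comes to 25.7 kcal/mol.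

What about the level of theory? Keep the geometries fixed and change only the way the energy is evaluated.

The barrier in electronic energy above the reactant at its lowest located minimum in the gas phase, always with the saddle point and the minima on both sides as optimised at B3LYP-D3(BJ)/def2-SVP, comes to 21.0 kcal/mol at B3LYP-D3(BJ)/def2-SVP, 20.8 kcal/mol at B3LYP/6-31G(d), 30.2 kcal/mol at M06-2X/6-31G(d), 25.2 kcal/mol at ωB97X-D/def2-TZVP and 25.8 kcal/mol at ωB97M-V/def2-TZVP.

Each of these can also be set against the level that produced the geometries, one comparison at a time. For the first comparison, in electronic energy in the gas phase, the change from B3LYP-D3(BJ)/def2-SVP to B3LYP/6-31G(d)//B3LYP-D3(BJ)/def2-SVP moves the barrier, counted from the reactant at its lowest located minimum, by 0.2 kcal/mol, which counts as about the same. Next, in electronic energy in the gas phase, the change from B3LYP-D3(BJ)/def2-SVP to M06-2X/6-31G(d)//B3LYP-D3(BJ)/def2-SVP raises the barrier, counted from the reactant at its lowest located minimum, by 9.2 kcal/mol. And for the third, in electronic energy in the gas phase, the change from B3LYP-D3(BJ)/def2-SVP to ωB97X-D/def2-TZVP//B3LYP-D3(BJ)/def2-SVP raises the barrier, counted from the reactant at its lowest located minimum, by 4.2 kcal/mol.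

Where does the step lead once the ring has opened? The step has a reaction energy in electronic energy between the minima at the two ends of the path at B3LYP-D3(BJ)/def2-SVP in the gas phase that comes to -26.6 kcal/mol. The calculation also gives a reaction energy in electronic energy between the minima at the two ends of the path at ωB97M-V/def2-TZVP//B3LYP-D3(BJ)/def2-SVP in the gas phase that comes to -21.0 kcal/mol.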